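Look at the reaction on the board: `CC(=O)[C:4]([C:5](C)=[O:6])=[C:10]=[O:9].C[C:7](C(F)(F)F)=[O:3]>>CC(=O)[C:4]1=[C:5](C)[O:6][C@:7](C)(C(F)(F)F)[O:3][C:10]1=[O:9]`. Two bonds have to be made, O6-C7 and C10-O3, and as drawn none has to be broken outright. The step drawn here, read from left to right, is a [4+2] cycloaddition of an alpha-oxoketene with a carbonyl compound to a 1,3-dioxin-4-one.

What are the two molecules? The first is a ketene: C10 is doubly bonded to both C4 and O9, and C4 carries two acetyl groups. One of these is labelled, with C5 as its carbonyl carbon, a methyl group on C5 and O6 as its carbonyl oxygen. The other acetyl group has no labels and stays a spectator in the drawing. The second molecule is a ketone: C7 holds a methyl group, a trifluoromethyl group and the carbonyl oxygen O3.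

Which ends meet? O6, the oxygen of the labelled acetyl group, bonds to C7, the carbonyl carbon of the ketone, and that new bond is O6-C7. O3, the oxygen of that same ketone carbonyl, bonds to C10, the ketene carbon that bears O9, and that new bond is C10-O3.

And what becomes of the double bonds already there? C7-O3 drops to a single bond, and O6-C5 drops to a single bond too. C4-C10 also drops to a single bond. C5-C4 rises to a double bond, so the new carbon-carbon double bond now lies inside the ring.

Now count that ring in the product: C4, C5, O6, C7, O3 and C10, six atoms, two of them oxygen. From the first molecule it takes C4, C5, O6 and C10; from the ketone it takes C7 and O3.

What does each ring atom carry? C4 keeps the unlabelled acetyl group, outside the ring. C5 keeps its methyl group. C7 holds the methyl group, the trifluoromethyl group, O6 and O3, four different substituents, and the product is drawn with one configuration at that carbon. C10 keeps O9 as a carbonyl oxygen and is bonded to O3 in the ring.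

Counted from the complex of the two partners, the energies are electronic, at B3LYP-D3(BJ)/def2-SVP in the gas phase; how far a bond has come is measured by the share made of its change in Wiberg bond order from end to end of the path. The barrier comes to 7.6 kcal/mol, the reaction energy to -22.3 kcal/mol. At the saddle point O6-C7 measures 2.06 Å (bond order 0.23) and C10-O3 measures 2.05 Å (bond order 0.23). On the mean the two forming bonds have come 23% of their way at the saddle point; the 91 steps of its class computed alike show a median of 24%, eight of ten between 21% and 31%: this step lies inside that span. Up to a reaction energy of -23.1 kcal/mol, their median, these steps make up the more downhill half, with saddle points at a median of 23%; the other half at 27%: in this class the bonds have come less far at the saddle points of the more downhill steps; this step is of the less downhill half. Three classes, computed alike and ordered by their median reaction energies, each with that median and, behind it, the median of how far the bonds have come at its saddle points: an addition of a singlet carbene to an alkyne (a cyclopropene forms), 83 steps: -66.5 kcal/mol, 25%; this step's class, 91 steps: -23.1 kcal/mol, 24%; a [1,5]-sigmatropic shift of a silyl group around a cyclopentadiene ring, 209 steps: +1.8 kcal/mol, 51%. Eight of ten or more of the steps of this step's class keep within 7 points of its median; allow for as much on a next step of the class; less far the more downhill that next step is.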